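What lay open to the forecaster? The drawn structures, the list of bonds that change, the level and the medium; every number of the calculation stayed hidden. Which molecules are drawn? Partner A is `C=[C:6](C)[O:5]O`, which bears O5 and C6, and partner B is `C[C:4]([NH2:9])=O`, which bears C4 and N9. On the reactant side N9 is bonded to C4, and O5 is bonded to C6. Across the step, N9-C6 and C4-O5 form, and C6-O5 and C4-N9 break. C4 keeps its methyl group and its carbonyl oxygen, C6 keeps its methyl group and its methylene end, and O5 keeps its outer oxygen. At the transition state the reacting atoms form a ring of four atoms. What has to be known, then, is the height of the barrier, the stretch of the two breaking bonds and the place of the transition state along the path.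

The forecaster reasoned that all four changes would happen in one event through this ring. It expected no proton shuttle to help. It reasoned that the ring would force poor overlap for the new bonds while the old ones would stay largely intact. The forecaster concluded that the step should be costly, and it guessed a figure for the barrier. The forecaster reasoned that the amide nitrogen would trade strong delocalisation into the carbonyl for weaker conjugation with an alkene. It reasoned that the peroxide oxygen would get only modest acyl stabilisation in the product. The step should therefore be noticeably uphill, and that should push the saddle toward the products. A late transition state should result, with the breaking bonds well stretched and the forming bonds already fairly short. The forecaster guessed a length for C4-N9 from its short amide start, and it guessed a length for C6-O5.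

Before any energy can mean something, one convention is needed: energies are given in electronic energy at ωB97M-V/def2-TZVP//B3LYP-D3(BJ)/def2-SVP in the gas phase, unless something else is named, and a barrier is counted from the separated molecules. How do the two sides of the step compare? The calculation finds a -2.9 kcal/mol reaction energy in electronic energy between the separate, relaxed molecules of the two sides at ωB97M-V/def2-TZVP//B3LYP-D3(BJ)/def2-SVP in the gas phase. At this level, the forecaster's guess of a noticeably uphill step between these two sides does not hold. And how high is the climb between them? The computed path carries a 65.3 kcal/mol barrier in electronic energy above the separated molecules at ωB97M-V/def2-TZVP//B3LYP-D3(BJ)/def2-SVP in the gas phase. The blind forecast of 48.0 kcal/mol for the barrier in electronic energy above the separated molecules at ωB97M-V/def2-TZVP//B3LYP-D3(BJ)/def2-SVP in the gas phase was 17.3 kcal/mol too low.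

The bonds that must break come next. What happens to the bond between C6 and O5? The path opens with C6-O5 at 1.37 Å at the reactant end of the path and reaches C6-O5 at 1.83 Å at the transition state. The forecast of 1.90 Å for C6-O5 was 0.07 Å too long, which counts as a hit. And the bond between C4 and N9? Its two points are C4-N9 at 1.35 Å at the reactant end of the path and C4-N9 at 1.48 Å at the transition state. The forecast of 1.95 Å for C4-N9 was 0.47 Å too long.

What of the two new bonds? The optimised saddle has N9-C6 at 1.80 Å and C4-O5 at 1.92 Å. For comparison, the final structures have N9-C6 at 1.39 Å at the product end of the path and C4-O5 at 1.35 Å.

Lengths alone leave open how far each bond has come, and charge has yet to be asked about. Here by bond order is meant the Wiberg bond order in the IAO basis, by charge the IAO charge, at B3LYP-D3(BJ)/def2-SVP. The frontier orbitals offer a comparison: the gap from the HOMO of partner A to the LUMO of partner B at B3LYP-D3(BJ)/def2-SVP, 7.3 eV, is larger than the gap from the HOMO of partner B to the LUMO of partner A at B3LYP-D3(BJ)/def2-SVP, 6.5 eV. Which atoms show a shift? Set -0.46 e on N9 at the reactant end of the path beside -0.33 e on N9 at the transition state. Set -0.20 e on O5 at the reactant end of the path beside -0.28 e on O5 at the transition state as well. Counted by molecule, partner B has given up 0.20 e of charge at the transition state, and partner A has taken up 0.20 e of charge at the transition state.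

In what sequence do the bonds move? The path runs in one stage. Along the path C6-O5 and N9-C6 change together, and along the path C4-N9 lags behind C6-O5. Likewise, along the path C4-O5 lags behind C6-O5.

Where, finally, does the saddle stand? The two breaking bonds show C6-O5 with a bond order of 0.48 at the transition state and C4-N9 with a bond order of 0.89. The two new bonds show N9-C6 with a bond order of 0.57 and C4-O5 with a bond order of 0.34. Measured against the whole change, C6-O5 has made 54% of its change in bond order, and C4-N9 has made 30% of its change in bond order. For the new bonds, N9-C6 has made 50% of its change in bond order, and C4-O5 has made 31% of its change in bond order. On average the four forming and breaking bonds stand at 41% of their change in bond order, and the calculation assigns a synchronicity of 0.83 at the transition state. The blind forecast that the transition state would be late does not hold: this is a central transition state.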